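What can be read off the drawing, before any energy is asked for? Both reactions start from the same ring, `O=C1CC[N+:7](=[CH2:3])[N-:8]1`. It has a methylene end, C3, on N7, and a negatively charged N8 next to the ring carbonyl group. The alkene of the nitro member is `C/[CH:4]=[CH:5]\[N+](=O)[O-]`, and the alkene of the propanoyl member is `CCC(=O)/[CH:5]=[CH:4]\C`. Each has a methyl group on C4. The one change is the group on C5, a nitro group in one and a propanoyl group in the other. The reaction as drawn for the nitro member is `O=C1CC[N+:7](=[CH2:3])[N-:8]1.C/[CH:4]=[CH:5]\[N+](=O)[O-]>>C[C@@H:4]1[N:8]2C(=O)CC[N:7]2[CH2:3][C@@H:5]1[N+](=O)[O-]`. Two bonds form, C3-C5 and N8-C4, while C3-N7 and C5-C4 each drop to a single bond. The varied group therefore stands directly on an atom that takes a new bond.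

What should that one change do? The forecaster reasoned that the barrier would depend mainly on how strongly the group on C5 lowered the empty orbital of the alkene and polarised C5 toward C3. The forecaster judged the nitro group a far stronger acceptor than the propanoyl ketone. The forecaster expected the nitro member to have the lower barrier, and it guessed a size for the gap.

A convention comes first: unless the sentence names something else, read every energy as electronic energy at ωB97M-V/def2-TZVP on geometries from B3LYP-D3(BJ)/def2-SVP in the gas phase and every barrier as measured from the separated molecules. On the order of the two members, the blind forecast that the nitro member would have the lower barrier holds: the barrier in electronic energy above the separated molecules at ωB97M-V/def2-TZVP//B3LYP-D3(BJ)/def2-SVP in the gas phase for the nitro member, 4.4 kcal/mol, is lower than that for the propanoyl member, 5.8 kcal/mol. The blind forecast of 4.0 kcal/mol for the gap by which the nitro member would lie below the other, both barriers taken in electronic energy above the separated molecules at ωB97M-V/def2-TZVP//B3LYP-D3(BJ)/def2-SVP in the gas phase, came out 2.6 kcal/mol too large.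

How far apart, then, do the two members stand? The barrier in electronic energy above the separated molecules at ωB97M-V/def2-TZVP//B3LYP-D3(BJ)/def2-SVP in the gas phase of the nitro member lies 1.4 kcal/mol below that of the propanoyl member.

What has to be known next is the state of each bond at the saddle point. Each transition state is endo, with the nitro group or the propanoyl group as the reference group, and that of the propanoyl member is also s-cis at its carbonyl group. How far has each forming bond come, and how long is it? The bond orders are of Wiberg's kind, in the IAO basis, at B3LYP-D3(BJ)/def2-SVP. For C3-C5, at the atom with the varied group, and for N8-C4, at the atom with the methyl group, the two members are about the same in the C3-C5 distance, the N8-C4 distance, the share of its change in bond order that C3-C5 has made and the share of its change in bond order that N8-C4 has made, all at the transition state.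

Where on the path does the saddle point stand? The transition state is early in both members. And how evenly do the two new bonds move in the propanoyl member? At the transition state of the propanoyl member, N8-C4 and C3-C5 are about equally far along.

Where does the step end? The products are `C[C@H]1[C@@H]([N+](=O)[O-])CN2CCC(=O)N12` for the nitro member and `CCC(=O)[C@H]1CN2CCC(=O)N2[C@H]1C` for the propanoyl member. Their energies relative to the starting molecules are the next thing to check: the reaction energy in electronic energy between the separate, relaxed molecules of the two sides at ωB97M-V/def2-TZVP//B3LYP-D3(BJ)/def2-SVP in the gas phase for the nitro member, -46.0 kcal/mol, is lower than that for the propanoyl member, -44.7 kcal/mol.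

And how far do the barriers depend on the level of theory? The barrier in electronic energy above the separated molecules at B3LYP-D3(BJ)/def2-SVP in the gas phase for the nitro member, -1.5 kcal/mol, is lower than that for the propanoyl member, 1.1 kcal/mol.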